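`N#CC[C:2](=[O:8])[CH:3]=[C:10]=[O:6].CS(=O)(=O)/[N:4]=[CH:7]/C>>CS(=O)(=O)[N:4]1[C:10](=[O:6])[CH:3]=[C:2](CC#N)[O:8][C@H:7]1C`

`c1cc([C:2]([CH:3]=[C:10]=[O:6])=[O:8])co1.CS(=O)(=O)/[N:4]=[CH:7]/C>>CS(=O)(=O)[N:4]1[C:10](=[O:6])[CH:3]=[C:2](c2ccoc2)[O:8][C@H:7]1C`

Taken from left to right as drawn, the one reaction is a [4+2] cycloaddition of an alpha-oxoketene with an imine to a 2,3-dihydro-1,3-oxazin-4-one and so is the other.

Same in both reactions: the imine on the left, with a methanesulfonyl group on N4 and a methyl group on C7, and the reacting stretch of the alpha-oxoketene, which runs from the ketone carbon C2 with O8 through C3 to the ketene carbon C10 with O6. Each left-hand side holds these two separate molecules. Each right-hand side holds one molecule. That product has a six-membered ring. Going round it: N4, C10, C3, C2, O8, C7, and back to N4.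

Two bonds form, the same two in the cyanomethyl member and the 3-furyl member: O8-C7 forms and C10-N4 forms. No atom pair bonded on the left is separated on the right. Three double bonds of the left are gone: O8-C2 drops to a single bond, C3-C10 drops to a single bond, and C7-N4 drops to a single bond. C2-C3 rises to a double bond.

The one group that is changed is the group on C2. In the cyanomethyl member it is a methylene carbon bearing a cyano group; in the 3-furyl member it is a furan ring bonded to C2 through a ring carbon. On the left-hand side this group stands on the ketone carbon. On the right-hand side it stands on the same atom, now a ring carbon between O8 and C3. The group therefore sits directly on an atom whose bonds change. Neither new bond touches C2: O8, which carries O8-C7, is its neighbour, and C3 stands between it and C10.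

Both reaction energies are defined alike: the difference between the separate, relaxed molecules of the two sides, with the left-hand side subtracted; reactants and products keep the structures optimised at B3LYP-D3(BJ)/def2-SVP, where their harmonic frequencies are computed as well; the level B3LYP-D3(BJ)/def2-SVP and the gas phase are common to the four reaction energies; lower means further towards the negative; at 1.0 kcal/mol or less apart, two reaction energies are too close to call; each free energy is that of ideal gases at 1 atm and 298.15 K; a product that is one molecule has less free motion than the two reactants had, and only the free energy counts that loss of entropy.

The cyanomethyl member has a reaction energy of -37.2 kcal/mol in electronic energy, the 3-furyl member one of -40.4 kcal/mol; the 3-furyl member's reaction energy is the lower of the two, by 3.2 kcal/mol.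

The reaction energies in free energy are -17.2 kcal/mol (the cyanomethyl member) and -20.2 kcal/mol (the 3-furyl member), so that the 3-furyl member lies 3.0 kcal/mol lower.

On paper, the 3-furyl member's reaction forwards and the cyanomethyl member's backwards add up to an exchange, whose energy is the 3-furyl member's reaction energy less the cyanomethyl member's.

From electronic energy to free energy, +20.0 kcal/mol is the shift of the cyanomethyl member's reaction energy and +20.2 kcal/mol that of the 3-furyl member's; the difference was -3.2 kcal/mol and becomes -3.0 kcal/mol: a change of 0.2 kcal/mol.

From 35 reactions of this class 40 pairs were formed and counted: signs aside, the median is 20.2 kcal/mol for a reaction energy's shift and 0.4 kcal/mol for a difference's change, and 1.0 kcal/mol bounds the change in eight pairs out of ten; of 29 pairs with a lower member in electronic energy, that member is still the lower in free energy in 26, the other one in none, and the call is too close in 3; this pair was itself counted.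

On a further pair from this class, the difference in free energy can be put equal to the one in electronic energy, a rule that is off by 1.0 kcal/mol or less eight times out of ten; the ranking is kept in 26 of 29 ranked pairs; single reaction energies are shifted at least twice as much, 20.2 kcal/mol against 0.4 kcal/mol in the median; what is measured is the change of the kind of energy, not the error of the harmonic treatment.

Carried over unchanged, this pair's difference would be off by 0.2 kcal/mol, within the 1.0 kcal/mol allowed; the 3-furyl member stays the lower member, in electronic energy and in free energy.

How often such an estimate holds was counted on some computed cases of the class; for further cases it may hold less often.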